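The groups on the reacting atoms can be read straight off the drawing: `CS[C:5](=[S:3])[O:4][C:6]1([CH3:9])CCCC1>>CS[C:5]([SH:3])=[O:4].C1CC[C:6](=[CH2:9])C1`. The step drawn here, read from left to right, is a Chugaev elimination. The starting material `CS[C:5](=[S:3])[O:4][C:6]1([CH3:9])CCCC1` is built on a cyclopentane ring of five carbons. One ring carbon, C6, bears no hydrogen. It carries the methyl carbon C9 and the oxygen O4, and its other two bonds run to ring methylene carbons. O4 is the link to C5, the carbon of the thiocarbonyl group. C5 has three partners: O4, the sulfur S3 through a double bond, and the sulfur of a methylthio group. That methylthio group stays on C5 all through the step. H9 is one of the three hydrogens on C9. The two ring methylene carbons next to C6 carry hydrogens as well, and the step as drawn takes none of them. The other two hydrogens on C9 also stay where they are.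

Six bonds change, all among the atoms H9, S3, C5, O4, C6 and C9. H9-S3 forms and H9-C9 breaks, which moves H9 from carbon to sulfur. C6-O4 breaks, and that parts the starting material into two molecules. C9-C6 rises to a double bond, O4-C5 rises to a double bond, and C5-S3 drops to a single bond. At the saddle point the reacting atoms form a ring of six atoms. The products are `CS[C:5](=[O:4])[SH:3]`, a carbonyl compound with S3 now a thiol sulfur bearing the former H9, and the alkene `C=C1CCCC1`, with a methylene end on the unbroken ring.

Counted from the reactant at its lowest located minimum: electronic energies, gas phase, geometries from B3LYP-D3(BJ)/def2-SVP throughout. Between B3LYP-D3(BJ)/def2-SVP and ωB97M-V/def2-TZVP this step's barrier moves by +6.0 kcal/mol: from 28.7 kcal/mol to 34.7 kcal/mol. Among the 94 steps of its class computed alike the median move is +6.1 kcal/mol; between +5.3 kcal/mol and +7.6 kcal/mol lie eight of ten: this step lies inside that span. For a next step of this class computed alike: add the class's median to the barrier at B3LYP-D3(BJ)/def2-SVP and allow for 1.5 kcal/mol: in eight of ten or more of these steps the sum lay that near the barrier at ωB97M-V/def2-TZVP. This step's own sum, 34.8 kcal/mol, misses its barrier at ωB97M-V/def2-TZVP by 0.1 kcal/mol: within the allowance; taken as it is, the barrier at B3LYP-D3(BJ)/def2-SVP misses that at ωB97M-V/def2-TZVP by 6.0 kcal/mol; this step is one of the 94 steps counted.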